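We begin with the groups flanking each moving bond, and we draw them first. `CN(C)CCNc1cc2c(cn1)[cH:6][c:2]([NH:5][C:4](=[O:7])[c:9]1sc3ccccc3[cH:8]1)c(=[O:3])n2C`, molecule A, and `Oc1ccc2c[c:13]([C:11](=[O:12])[NH:15][c:17]3c(Br)ccc[cH:16]3)[cH:14]cc2c1`, molecule B, each place a carbonyl carbon against a nitrogen that holds one hydrogen and one aromatic ring carbon. Each shows a turn around the bond from carbon to nitrogen in an N-aryl amide. The carbonyl carbon of each also carries an aromatic ring: in molecule A, C4 holds C9, a member of the five-membered sulfur ring of a benzothiophene, and in molecule B, C11 holds C13 of a naphthalene whose far ring bears a hydroxyl group. The nitrogen ends differ as well. In molecule A, N5 holds C2 of a six-membered ring, and the neighbouring ring carbon bears O3 as a second carbonyl oxygen. In molecule B, N15 holds C17 of a benzene ring; one neighbour of C17 carries bromine and the other, C16, carries hydrogen. The source of energies and structures is OrbMol v2, a neural network potential. We take molecule A first and read its energies before its geometry. Gas-phase electronic energy is meant, counted from the first minimum. Our board opens with a barrier of 18.4 kcal/mol for molecule A. One starting conformer of each molecule was followed. Next comes the end point. Counted from the start, the final form of molecule A is 8.2 kcal/mol higher, and we write down a return barrier of molecule A of 10.2 kcal/mol. Now the geometry, atom by atom. The side of O7 of molecule A is held by C2 in the starting form and by H5 in the final form. The torsion angle O7-C4-N5-H5 of molecule A is about 180° in the starting form, 51° at the top of the barrier and about -5° in the final form. The torsion angle O7-C4-N5-C2 of molecule A is about 5° in the starting form, -76° at the top of the barrier and about -155° in the final form. At the top of the barrier C2 and H5 of molecule A straddle the carbonyl plane and lean toward O7. Then we follow the bond itself and the atoms at its ends. C4-N5 of molecule A goes from 1.36 Å in the starting form to 1.45 Å at the top of the barrier and to 1.38 Å in the final form. The angle sum at N5 of molecule A reads about 335° at the top of the barrier, against 360° in the starting form and 353° in the final form. C4-O7 of molecule A is 1.22 Å in the starting form, 1.20 Å at the top of the barrier and 1.21 Å in the final form. In the starting form the contact H5···O3 of molecule A is 2.1 Å, at the top of the barrier 3.7 Å, in the final form 3.3 Å. Now we look at the rings. A turn about C2-N5 of molecule A comes with the motion: in the starting form the tilt about C2-N5, counted from flat, of molecule A is about 0°, at the top of the barrier about 30°, in the final form about 45°. The twist about C4-C9 (zero when flat) of molecule A is about 5° in the starting form, about 0° at the top of the barrier and about 30° in the final form. OrbMol v2 aims to copy ωB97M-V with def2-TZVPD. The other drawing gives a barrier of 12.7 kcal/mol for molecule B. The end of molecule B lies 3.5 kcal/mol above the start, with a barrier of 9.2 kcal/mol for the way back of molecule B on the board beside it. Its geometry follows the same order. C17 and H15 of molecule B trade places: C17 is on the side of O12 in the starting form, H15 in the final form. The dihedral angle O12-C11-N15-H15 of molecule B moves from about 170° through 70° at the top of the barrier to about 10°. The dihedral angle O12-C11-N15-C17 of molecule B moves from about -5° through -63° at the top of the barrier to about -160°. At the top of the barrier C17 and H15 of molecule B straddle the carbonyl plane and lean toward O12. C11-N15 of molecule B moves from 1.37 Å through 1.45 Å at the top of the barrier to 1.38 Å. The angle sum at N15 of molecule B goes from 360° in the starting form to about 340° at the top of the barrier and to 359° in the final form. Both ends of the moving bond take part here. A turn about N15-C17 of molecule B comes with the motion: the twist about N15-C17 (zero when flat) of molecule B moves from about 0° through about 30° at the top of the barrier to about 35°. A turn about C11-C13 of molecule B comes with the motion: the departure from flat about C11-C13 of molecule B is about 25° in the starting form, about 5° at the top of the barrier and about 35° in the final form. A single way over the top was computed per molecule, and others may exist. We now set the barriers side by side. Molecule A has the higher barrier, 5.7 kcal/mol above that of molecule B. On the board, the ring carbonyl of molecule A stands opposite the bromine of molecule B, and the far end of molecule A carries a dimethylamino chain where molecule B carries its hydroxyl group. These molecules differ in more than the groups next to the axis.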